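`c1coc([C@@H:4]([CH:2]=[CH2:1])[S:8][C:9]#[N:3])c1>>c1coc(/[CH:4]=[CH:2]/[CH2:1][N:3]=[C:9]=[S:8])c1`

`C1CCC([C@@H:4]([CH:2]=[CH2:1])[S:8][C:9]#[N:3])C1>>C1CCC(/[CH:4]=[CH:2]/[CH2:1][N:3]=[C:9]=[S:8])C1`

The two reactions drawn here belong to one class: read from left to right, each is a [3,3]-sigmatropic rearrangement of an allylic cyanate or thiocyanate to an isocyanate or isothiocyanate.

What stays the same in both reactions is the working part of the molecule. C4 carries one hydrogen, a vinyl group made of C2 and its end carbon C1, and a thiocyanate group. In that group, sulfur S8 is bonded to C4 and to C9, and C9 is triple-bonded to nitrogen N3. The reacting atoms C1, C2, C4, S8, C9 and N3 form a ring of six atoms at the transition state. One bond forms, N3-C1, and one breaks, S8-C4. In the same step, C2-C1 drops to a single bond, C4-C2 rises to a double bond, C9-S8 rises to a double bond, and N3-C9 drops to a double bond.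

The one group that is changed stands on C4, an atom that loses a bond. In the 2-furyl member it is a furan ring of five atoms, joined through the carbon next to the ring oxygen. In the cyclopentyl member it is a saturated ring of five carbons. Each product is an allyl isothiocyanate, with nitrogen N3 on the methylene carbon C1 and sulfur S8 at the chain end. The new alkene is drawn trans, and C4 is no longer a stereocentre.

Gaps of 1.0 kcal/mol or less are left uncalled; for either member a barrier is the height above the reactant at its lowest located minimum; the geometries come from B3LYP-D3(BJ)/def2-SVP for both kinds of energy, the harmonic frequencies from the same level; the barriers are given at B3LYP-D3(BJ)/def2-SVP, in the gas phase, all of them; 298.15 K and 1 atm, ideal gas, are the conditions of the free energies.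

The 2-furyl member comes to a barrier of 9.1 kcal/mol in electronic energy, the cyclopentyl member to one of 16.3 kcal/mol; the 2-furyl member's is the lower by 7.2 kcal/mol.

In free energy, the 2-furyl member has a barrier of 10.0 kcal/mol and the cyclopentyl member one of 17.1 kcal/mol; the gap is 7.1 kcal/mol, and the lower barrier is the 2-furyl member's.

The 2-furyl member's barrier moves by +0.9 kcal/mol from electronic energy to free energy, the cyclopentyl member's by +0.8 kcal/mol: the gap (the cyclopentyl member's barrier less the 2-furyl member's) goes from +7.2 kcal/mol to +7.1 kcal/mol and so moves by 0.1 kcal/mol.

Across 206 counted pairs of 148 reactions in this class, by size, the median move is 0.6 kcal/mol for a barrier and 0.4 kcal/mol for a gap, and eight gaps of ten move by 1.1 kcal/mol or less; of the 141 pairs whose gap is called in electronic energy, the order in free energy is the same in 125, the reverse in none and too close to call in 16; this pair is among those counted.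

As for a further pair of this class, take the gap in electronic energy as the estimate of the gap in free energy, usually to within 1.1 kcal/mol; against a gap's 0.4 kcal/mol, a barrier's own median move is 0.6 kcal/mol: more, but not twice as much; these numbers leave aside how near the harmonic treatment comes to the truth.

The gap of this pair moves by 0.1 kcal/mol, which lies within the 1.1 kcal/mol that covers eight cases of ten; and the order stands: the lower barrier is the 2-furyl member's in electronic energy and in free energy.

How often such an estimate holds was counted on some computed cases of the class; for further cases it may hold less often.

The electronic barriers are better taken from ωB97M-V/def2-TZVP, which on the same geometries gives 20.4 kcal/mol for the 2-furyl member and 24.8 kcal/mol for the cyclopentyl member.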